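The forecaster thought first of charge on seeing `Cc1c2c(oc(C[N:5](CCC[CH2:6][Br:2])[C@H]3C(=O)N=C(C(CC)=C3)C)n2)c(cc1)C>>n1c2c(C)ccc(C)c2oc1C[N+:5]1([CH2:6]CCC1)[C@@H]1C=C(C(C)=NC1=O)CC.[Br-:2]`: a neutral molecule should become a quaternary ammonium cation and a bromide anion. The step is a displacement of bromide by an amine of the same chain, which closes a ring. In the reactant N5 bears three carbon groups: a ring carbon next to a carbonyl carbon, a methylene on a fused bicyclic ring system, and a four-carbon chain ending at C6, which carries Br2. N5-C6 forms and C6-Br2 breaks. The product holds a new five-membered ring with a positively charged nitrogen in it.

The forecaster judged that only the attraction between the developing ions would offset the charge separation. Bromide should be a good leaving group, and C6 should be an open primary carbon. The forecaster assumed that the five-membered ring could reach a reasonably backside approach. The forecaster thought N5 a poor nucleophile. The carbonyl and imine unit and the benzoxazole ring should reduce its electron density. Quaternisation should add further cost at that nitrogen. The forecaster concluded with one figure for the barrier. For the transition state, the forecaster reasoned that costly charge separation would call for a strongly stretched C6-Br2 bond. The forecaster pictured N5-C6 as fairly short but clearly longer than a finished ammonium bond. The ring constraint should keep it from being any shorter.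

The neural network potential OrbMol v2 gave energies and structures. The scale is gas-phase electronic energy, from the starting minimum, except where stated. The calculation returns a barrier of 25.1 kcal/mol. The blind forecast of 27.0 kcal/mol for the barrier lay 1.9 kcal/mol too high. This step carries a 9.7 kcal/mol reaction energy, from one end of the path to the other, where the products lie together as an ion pair. The barrier comes from one starting conformer.

Now the geometry. GFN2-xTB provided the bond orders, of Wiberg's kind. The two changing bonds show an N5-C6 bond order of 0.33 in the transition state and a C6-Br2 bond order of 0.53. Next come the distances of the new bond, an N5-C6 distance of 2.03 Å at the saddle and an N5-C6 distance of 1.54 Å at the path's product end. The blind guess of 2.02 Å for N5-C6 at the saddle came out 0.01 Å too short. The bond to bromine shows C6-Br2 of length 1.96 Å in the path's first minimum and a C6-Br2 distance of 2.52 Å at the transition state. The forecast of 2.62 Å for C6-Br2 came out 0.10 Å too long. The potential was fitted to ωB97M-V/def2-TZVPD. The reaction energy is uphill only because nothing solvates the ions in the gas phase: in a polar solvent such a ring closure runs downhill, to the ammonium salt.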